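`N#C/[CH:4]=[CH:8]/[CH:2]=[CH2:7].CC(C)[CH:6]=[O:1]>>CC(C)[C@@H:6]1[CH2:7][CH:2]=[CH:8][C@@H:4](C#N)[O:1]1`

`N#C/[CH:4]=[CH:8]/[CH:2]=[CH2:7].C1CC1[CH:6]=[O:1]>>N#C[C@H:4]1[CH:8]=[CH:2][CH2:7][C@H:6](C2CC2)[O:1]1`

Each of the two reactions drawn here, read from left to right, is a hetero-Diels-Alder reaction of a diene with a heterodienophile.

Both the isopropyl member and the cyclopropyl member start from one diene, a chain of four carbons, C7, C2, C8 and C4, with double bonds at C7-C2 and C8-C4, a cyano group on C4 and a bare methylene end at C7. Both also share the reacting unit of the partner, an aldehyde with the double bond C6-O1. In each reaction two bonds form, C7-C6 and C4-O1. No bond breaks outright: C7-C2, C8-C4 and C6-O1 each drop to a single bond, and C2-C8 rises to a double bond. The one group that is changed is the substituent on the aldehyde carbon C6: the isopropyl member carries an isopropyl group there, the cyclopropyl member a cyclopropyl group. In both cases this group is attached directly to C6, an atom that gains a bond. Each product is a six-membered ring of O1, C6, C7, C2, C8 and C4, with one double bond, C2-C8. The ring carries the cyano group on C4 and the varied group on C6, and these two atoms flank O1.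

A gap is called only where it is larger than 1.0 kcal/mol; every barrier below is an electronic energy at B3LYP-D3(BJ)/def2-SVP; either member's barrier starts from the separated molecules; one set of geometries, from the gas phase, serves both media. The members are compared by their exo transition states, and the endo ones are left out.

In the gas phase the calculation gives 25.2 kcal/mol for the isopropyl member and 28.2 kcal/mol for the cyclopropyl member; the gap is 3.0 kcal/mol, and the lower barrier is the isopropyl member's.

In a conductor-like polarizable continuum model of toluene, the isopropyl member has a barrier of 26.2 kcal/mol and the cyclopropyl member one of 28.9 kcal/mol; between the two lies a gap of 2.7 kcal/mol, the isopropyl member being the lower.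

Going from the gas phase to the conductor-like model of toluene, the barrier of the isopropyl member moves by +1.0 kcal/mol, that of the cyclopropyl member by +0.7 kcal/mol: the gap (the cyclopropyl member's barrier less the isopropyl member's) goes from +3.0 kcal/mol to +2.7 kcal/mol and so moves by 0.3 kcal/mol.

For the 507 pairs counted in this class, which 515 reactions make up, barriers move by 0.5 kcal/mol in the median, gaps by 0.3 kcal/mol, each taken without its sign; in eight of ten pairs the gap moves by 0.7 kcal/mol at most; counted over the 355 pairs whose gap is called in the gas phase: the same order in the conductor-like model of toluene in 337, the other order in none, too close to call in 18; the count takes in this pair too.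

If a further pair of this class is in question, carry the gap over from the gas phase to the conductor-like model of toluene unchanged and allow 0.7 kcal/mol, which covers eight cases of ten; a single barrier moves further, though by less than twice as much: 0.5 kcal/mol in the median against 0.3 kcal/mol; the 0.7 kcal/mol comes from the spread of the gaps' moves and says nothing of the error of the continuum model.

The gap of this pair moves by 0.3 kcal/mol, which lies within the 0.7 kcal/mol that covers eight cases of ten; the pair's order holds: the isopropyl member has the lower barrier in the gas phase and in the conductor-like model of toluene.

How often such an estimate holds was counted on some computed cases of the class; for further cases it may hold less often.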